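The bonds to be made can be read straight off the labelled scheme: `C[Si](C)(C)C[N:8]=[N+:5]=[N-:3].C[C:9]#[C:7]Br>>C[Si](C)(C)C[n:8]1[n:5][n:3][c:7](Br)[c:9]1C`. N8-C9 forms and N3-C7 forms, and these two are the only new bonds in the step. The step drawn here, read from left to right, is a 1,3-dipolar cycloaddition of an azide to an alkyne.

The azide is `C[Si](C)(C)C[N:8]=[N+:5]=[N-:3]`. Its three nitrogens run in a chain, N8, N5, N3, with a formal positive charge on the middle atom N5 and a formal negative charge on the end atom N3. N8 is the nitrogen joined to carbon: it carries a methylene group, and that methylene carries a trimethylsilyl group, which puts the silicon one carbon away from the reacting nitrogen. N3 carries no substituent at all. The alkyne is `C[C:9]#[C:7]Br`, a small molecule with two different ends. C9 carries a methyl group and C7 carries a bromine atom, and the two carbons are joined by a triple bond. Neither alkyne carbon has a hydrogen on it.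

The alkyne has two distinct ends. The step as drawn pairs the substituted nitrogen N8 with the methyl-bearing carbon C9, and the bare end N3 with the bromine-bearing carbon C7.

Three links change without coming apart. N8-N5 and N5-N3 are drawn as double bonds in the azide, and C9-C7 is drawn as a triple bond in the alkyne; in the product all three are bonds of the ring. The product is `C[c:9]1[c:7](Br)[n:3][n:5][n:8]1C[Si](C)(C)C`, a triazole: a five-membered ring of N8, N5, N3, C7 and C9. The substituents stay on the atoms that brought them: the trimethylsilylmethyl group on N8, the methyl group on C9, the bromine on C7. The methyl group and the trimethylsilylmethyl group now stand on neighbouring ring atoms, and the bromine stands on the carbon joined to N3. N5 and N3 carry no substituent in the product. At the saddle point the reacting atoms form a ring of five atoms. A path was followed from that saddle point down to both ends.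

How far a bond has come means the share that it has made of its change in Wiberg bond order between the path's two ends; energies are electronic, at B3LYP-D3(BJ)/def2-SVP, in the gas phase, counted from the complex of the two partners. 21.8 kcal/mol is the barrier, -72.8 kcal/mol the reaction energy. The saddle point has N8-C9 at 2.23 Å (bond order 0.25) and N3-C7 at 2.20 Å (bond order 0.28). There the two forming bonds have come 20% of their way on the mean; in its class, 145 steps computed alike, the median is 22% and eight of ten lie between 21% and 24%: this step lies at the lower edge of that span, within a point of its end. Up to a reaction energy of -66.6 kcal/mol, their median, these steps make up the more downhill half, with saddle points at a median of 21%; the other half at 22%: within a point of each other: in this class the two halves do not part; this step is of the more downhill half. Its class beside two others computed alike, in the order of their median reaction energies; each gives that median and the median of how far the bonds have come at the saddle points: this step's own class, 145 steps: -66.6 kcal/mol, 22%; 657 steps of the kind a 1,3-dipolar cycloaddition of a diazo compound to an alkene: -23.3 kcal/mol, 34%; 44 steps of the kind a loss of carbon dioxide from a 1,3,4-oxathiazol-2-one to a nitrile sulfide: +8.6 kcal/mol, 62%. Within 2 points of the median of this step's class: there lie eight of ten or more of its steps, and so much a next step of the class has to allow for. At the more reliable ωB97M-V/def2-TZVP the median reaction energy for the 1,3-dipolar cycloaddition of a diazo compound to an alkene would be about -31 kcal/mol in place of -23.3 kcal/mol. At ωB97M-V/def2-TZVP the median reaction energy for the loss of carbon dioxide from a 1,3,4-oxathiazol-2-one to a nitrile sulfide would be about +18 kcal/mol in place of +8.6 kcal/mol.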